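Start with the reaction as drawn: `C[CH:7]=[N+:5]=[N-:9].COC(OC)/[CH:1]=[CH:6]/C>>COC(OC)[CH:1]1[C@H:7](C)[N:5]=[N:9][C@H:6]1C`. What sits on the reacting atoms? C7 carries a methyl group and a hydrogen, and it is the carbon end of the diazo unit, with N5 and N9 behind it. C1 carries the carbon of the acetal, with its two methoxy groups, and C6 carries a methyl group. As drawn, from left to right, this step is a 1,3-dipolar cycloaddition of a diazo compound to an alkene.

Which bonds must change? C7-C1 forms and N9-C6 forms. C1-C6 drops to a single bond, and so does C7-N5. C1, C7, N5, N9 and C6 close a ring of five atoms.

What would you predict from that alone? The forecaster reasoned that the alkene was essentially unactivated. It argued that no conjugating acceptor stood on it and that both of its ends were encumbered. The forecaster expected the methyl on C7 to encumber the approach further. It expected a barrier well above that for an acrylate partner. For the reaction energy, the forecaster reasoned that two new sigma bonds would replace a carbon-carbon pi bond and the diazo pi system. It judged that the substituents would cancel not much of that gain.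

Now for the numbers. Unless the sentence names something else, read every energy as electronic energy at ωB97M-V/def2-TZVP on geometries from B3LYP-D3(BJ)/def2-SVP in the gas phase and every barrier as measured from the separated molecules. How high is the barrier? The calculation gives a 14.5 kcal/mol barrier in electronic energy above the separated molecules at ωB97M-V/def2-TZVP//B3LYP-D3(BJ)/def2-SVP in the gas phase. On the height of this saddle point, the blind forecast of 19.0 kcal/mol for the barrier in electronic energy above the separated molecules at ωB97M-V/def2-TZVP//B3LYP-D3(BJ)/def2-SVP in the gas phase was 4.5 kcal/mol too high.

That is one number for one kind of energy, so walk through the others. You start with a 16.4 kcal/mol barrier in electronic energy with zero-point energy above the separated molecules at ωB97M-V/def2-TZVP//B3LYP-D3(BJ)/def2-SVP in the gas phase. Next comes a 15.4 kcal/mol barrier in enthalpy above the separated molecules at ωB97M-V/def2-TZVP//B3LYP-D3(BJ)/def2-SVP in the gas phase. Then you reach a 30.0 kcal/mol barrier in free energy (harmonic, 1 atm) above the separated molecules at ωB97M-V/def2-TZVP//B3LYP-D3(BJ)/def2-SVP in the gas phase. Treat the low modes separately and you have a 30.2 kcal/mol barrier in free energy (low modes after Grimme, 1 atm) above the separated molecules at ωB97M-V/def2-TZVP//B3LYP-D3(BJ)/def2-SVP in the gas phase.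

What is a standard state? For a dissolved species it is the reference concentration at which its free energy is counted, a molar concentration in place of a gas pressure. On that footing you find a 28.1 kcal/mol barrier in free energy (harmonic, 1 M) above the separated molecules at ωB97M-V/def2-TZVP//B3LYP-D3(BJ)/def2-SVP in the gas phase. With the low modes treated separately, the same saddle point shows a 28.3 kcal/mol barrier in free energy (low modes after Grimme, 1 M) above the separated molecules at ωB97M-V/def2-TZVP//B3LYP-D3(BJ)/def2-SVP in the gas phase.

Keep the geometries and change the level: what do you get? On the geometries optimised at B3LYP-D3(BJ)/def2-SVP, the saddle point's and those of the minima on both sides, the barrier in electronic energy above the separated molecules in the gas phase comes to 10.7 kcal/mol at B3LYP-D3(BJ)/def2-SVP, 15.9 kcal/mol at M06-2X/def2-TZVP, 14.3 kcal/mol at ωB97X-D/6-311+G(d,p), 16.6 kcal/mol at ωB97X-D/def2-TZVP and 14.5 kcal/mol at ωB97M-V/def2-TZVP. Take the shifts one at a time. First, from B3LYP-D3(BJ)/def2-SVP to M06-2X/def2-TZVP//B3LYP-D3(BJ)/def2-SVP the barrier, counted from the separated molecules, rises by 5.2 kcal/mol; both barriers are in electronic energy in the gas phase. Next, from B3LYP-D3(BJ)/def2-SVP to ωB97X-D/6-311+G(d,p)//B3LYP-D3(BJ)/def2-SVP the barrier, counted from the separated molecules, rises by 3.6 kcal/mol; both barriers are in electronic energy in the gas phase. Then, from B3LYP-D3(BJ)/def2-SVP to ωB97X-D/def2-TZVP//B3LYP-D3(BJ)/def2-SVP the barrier, counted from the separated molecules, rises by 5.9 kcal/mol; both barriers are in electronic energy in the gas phase.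

And a continuum solvent? The barrier, counted from the separated molecules, moves by 0.8 kcal/mol on the way from the gas phase into a conductor-like polarizable continuum model of acetonitrile, at B3LYP-D3(BJ)/def2-SVP, in electronic energy: the two values count as about the same. Next, the barrier, counted from the separated molecules, moves by 0.5 kcal/mol on the way from the gas phase into the SMD (solvation model based on density) continuum model of acetonitrile, at B3LYP-D3(BJ)/def2-SVP, in electronic energy: the two values count as about the same. Then, the barrier, counted from the separated molecules, moves by 0.5 kcal/mol on the way from the gas phase into a conductor-like polarizable continuum model of toluene, at B3LYP-D3(BJ)/def2-SVP, in electronic energy: the two values count as about the same. Last, the barrier, counted from the separated molecules, moves by 0.6 kcal/mol on the way from the gas phase into the SMD (solvation model based on density) continuum model of toluene, at B3LYP-D3(BJ)/def2-SVP, in electronic energy: the two values count as about the same.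

Where does the step lead? The path shows a reaction energy of -28.6 kcal/mol in electronic energy between the minima at the two ends of the path at B3LYP-D3(BJ)/def2-SVP in the gas phase. The path also shows a reaction energy of -36.6 kcal/mol in electronic energy between the minima at the two ends of the path at ωB97M-V/def2-TZVP//B3LYP-D3(BJ)/def2-SVP in the gas phase. The two sides show a reaction energy of -40.4 kcal/mol in electronic energy between the separate, relaxed molecules of the two sides at ωB97M-V/def2-TZVP//B3LYP-D3(BJ)/def2-SVP in the gas phase. The blind forecast of -38.0 kcal/mol for the reaction energy in electronic energy between the separate, relaxed molecules of the two sides at ωB97M-V/def2-TZVP//B3LYP-D3(BJ)/def2-SVP in the gas phase was 2.4 kcal/mol too high.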